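Two bonds have to be made in `[CH:1]#[N+:7][NH-:9].C1COC([C:8]#[N:3])O1>>C1COC([c:8]2[nH:9][n:7][cH:1][n:3]2)O1`, and no bond breaks outright: the carbon end C1 of the nitrile imine forms the new C1-N3 bond to the nitrile nitrogen, and its nitrogen end N9 forms the new N9-C8 bond to the nitrile carbon. The nitrile imine here is the parent one, a chain of three heavy atoms, C1, N7 and N9, with a triple bond between C1 and N7, a formal plus charge on N7 and a formal minus charge on N9. C1 and N9 each carry one hydrogen and no other group. The partner is a nitrile on a saturated carbon: its cyano group, with C8 triple-bonded to N3, stands on the carbon between the two oxygens of a five-membered dioxolane ring. That ring carbon carries one hydrogen and is the sole neighbour of C8 besides N3. The triple bonds C1-N7 and N3-C8 of the reactants are double bonds in one way of drawing the product. What is new there is a five-membered triazole ring, closed through C1, N3, C8, N9 and N7, in which C8 bears the dioxolane ring, C1 and N9 keep their hydrogens, and the formal charges are gone.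

We have computed 55 reactions of this reaction's class ourselves and counted them into a card (the numbers of one class's reactions, counted together); as drawn, each of them is a 1,3-dipolar cycloaddition of a nitrile imine to a nitrile; all of them pair a nitrile imine with a nitrile whose cyano group stands on a saturated carbon or an aromatic ring, a cyanoformate ester, a carbamoyl cyanide, a sulfonyl cyanide, or an N,N-disubstituted cyanamide. A barrier counts from the separated molecules; all energies are electronic, at ωB97M-V/def2-TZVP//B3LYP-D3(BJ)/def2-SVP in the gas phase. On the card the middle eight tenths of the barriers run from 2.1 kcal/mol to 8.5 kcal/mol, around a median of 5.7 kcal/mol. How far the median of the others carries as an estimate, the members show: left out in turn and given it, they are missed by 2.3 kcal/mol on the mean; for 47% of them it lies within two kcal/mol. For this reaction, left out of the count, the card says 5.6 kcal/mol. The calculation on this reaction itself puts the barrier at 7.0 kcal/mol. That lies inside the span of the card's middle eight tenths. By 1.4 kcal/mol the estimate is too low: a miss smaller than the card's mean error, 2.3 kcal/mol. At the saddle point, C1-N3 measures 1.96 Å to 2.38 Å in eight of ten of the card's reactions, 2.11 Å by the card's estimate and 2.21 Å in the calculation; N9-C8 measures 2.14 Å to 2.70 Å in eight of ten of the card's reactions, 2.34 Å by the card's estimate and 2.20 Å in the calculation. To within 0.03 Å the calculation has the two forming bonds equally long, whereas the estimate makes N9-C8 the longer.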